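`C[O:6][C@H:8](C)[C:5](N)(O)[OH:7]`

With a methoxy group, a methyl group and a hydrogen on C8 and an amino group and two hydroxy groups on its neighbour C5, which bonds change in `C[O:6][C@H:8](C)[C:5](N)(O)[OH:7]>>C[O:6][C@:5](N)(O)[C@H:8](C)[OH:7]`?

The steps of one class all share one pattern of changing bonds between the same elements; in this step two carbon-oxygen bonds form and two carbon-oxygen bonds break; the members are steps that start from one molecule, taken from two public data sets and computed anew. For the class it counts which bonds change and which of them share an atom, nothing else in the molecule; no member has more than 9 non-hydrogen atoms.

The reactant is one uncharged open-chain molecule with no multiple bond: a chain of three carbons with C8 in the middle and C5 at one end. O6 is the ether oxygen, linking C8 to the methyl carbon of the methoxy group, and O7 is one of the two hydroxy oxygens on C5. C8 bears four different groups and is drawn with a defined configuration; C5, with its two hydroxy groups, bears a repeated group and has none. On C8 the bond C8-O6 breaks and the new bond C8-O7 forms; on C5 the bond C5-O7 breaks and the new bond C5-O6 forms. The four reacting atoms, in the order C5, O6, C8, O7, form a ring of four atoms at the saddle point. The product is again one open-chain molecule: C5 now carries a methoxy group with its amino group and remaining hydroxy group, which gives it four different groups and a drawn configuration, and C8 carries a hydroxy group where the methoxy group stood.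

One level throughout, B3LYP-D3(BJ)/def2-SVP, geometries and harmonic frequencies included; 298.15 K, an ideal gas at 1 atm; in this class one molecule passes through the saddle point; each barrier is taken from the minimum at the reactant end of the path. A free energy of activation holds more than the electronic barrier: the changes in zero-point energy and thermal enthalpy, and the entropy change times minus the temperature. For this step the calculation gives 80.2 kcal/mol in electronic energy and 75.0 kcal/mol in free energy: its correction is -5.2 kcal/mol. One molecule keeps its translation and nearly all its rotation: the entropy term alone comes to -1.8 kcal/mol. 127 steps of the class are counted: their median correction is -3.5 kcal/mol, and four of five run from -4.9 kcal/mol to -2.6 kcal/mol; this step's correction lies under that range. With 3.5 kcal/mol taken off, the electronic barrier met the barrier in free energy within 1.4 kcal/mol in at least four of five counted steps; the same serves for a further step of the class. Tried on this step: 80.2 kcal/mol with 3.5 kcal/mol taken off comes to 76.7 kcal/mol; the calculation gives 75.0 kcal/mol: 1.7 kcal/mol off, outside the margin.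

How often such an estimate holds was counted on some computed cases of the class; for further cases it may hold less often.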